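`CN(C)C(=O)[CH:6]=[N+:2]=[N-:5].NC(=O)[CH:7]=[CH2:9]`

Let us draw the ring in which the bonds change: C6, N2, N5, C9 and C7, the five reacting atoms that close up at the saddle point. Three of them come from the diazo compound `CN(C)C(=O)[CH:6]=[N+:2]=[N-:5]`, where C6 carries the dimethylamide group and N5 is the terminal nitrogen with the formal negative charge. The other two come from the alkene `NC(=O)[CH:7]=[CH2:9]`, where C7 bears the primary amide group and C9 is the methylene end. The bond C6-C7 forms, and N5-C9 forms as well. C7-C9 drops to a single bond, and so does C6-N2. What we get is `CN(C)C(=O)[C@@H:6]1[N:2]=[N:5][CH2:9][C@@H:7]1C(N)=O`, with the two amide groups on neighbouring ring carbons.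

Now we need energies, and with them a convention: unless something else is named, an energy here is an electronic energy at B3LYP-D3(BJ)/def2-SVP in the gas phase, and a barrier is counted from the separated molecules. The saddle point and the minima on both sides were optimised at that level, and every other level we write on the board is a single point on those geometries. How high is the barrier at the geometry's own level? How does the number look at each of the other levels?

For the geometry's own level the calculation gives a barrier of 7.1 kcal/mol in electronic energy above the separated molecules at B3LYP-D3(BJ)/def2-SVP in the gas phase. Beside it we write a barrier of 12.2 kcal/mol in electronic energy above the separated molecules at B3LYP-D3(BJ)/def2-TZVP//B3LYP-D3(BJ)/def2-SVP in the gas phase. Turning to the next family of levels, we note a barrier of 9.5 kcal/mol in electronic energy above the separated molecules at M06-2X/6-31G(d)//B3LYP-D3(BJ)/def2-SVP in the gas phase. Underneath goes a barrier of 12.7 kcal/mol in electronic energy above the separated molecules at M06-2X/6-311+G(d,p)//B3LYP-D3(BJ)/def2-SVP in the gas phase. The computed entry after that is a barrier of 15.3 kcal/mol in electronic energy above the separated molecules at M06-2X/def2-TZVP//B3LYP-D3(BJ)/def2-SVP in the gas phase.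

Now the shifts against the geometry's own level, in the same order. In electronic energy in the gas phase, the change from B3LYP-D3(BJ)/def2-SVP to B3LYP-D3(BJ)/def2-TZVP//B3LYP-D3(BJ)/def2-SVP raises the barrier, counted from the separated molecules, by 5.1 kcal/mol. In electronic energy in the gas phase, the change from B3LYP-D3(BJ)/def2-SVP to M06-2X/6-31G(d)//B3LYP-D3(BJ)/def2-SVP raises the barrier, counted from the separated molecules, by 2.4 kcal/mol. In electronic energy in the gas phase, the change from B3LYP-D3(BJ)/def2-SVP to M06-2X/6-311+G(d,p)//B3LYP-D3(BJ)/def2-SVP raises the barrier, counted from the separated molecules, by 5.6 kcal/mol. In electronic energy in the gas phase, the change from B3LYP-D3(BJ)/def2-SVP to M06-2X/def2-TZVP//B3LYP-D3(BJ)/def2-SVP raises the barrier, counted from the separated molecules, by 8.2 kcal/mol.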